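How high is the barrier of this step, when one saddle point can be quoted as so many different numbers?

Start with the drawing: `C/[C:7](C1CCCC1)=[S+:4]\[O-:2].CC(=O)[C:9]#[CH:5]>>CC(=O)[C:9]1=[CH:5][C@@:7](C)(C2CCCC2)[S:4][O:2]1`. C7 carries a methyl group and a cyclopentyl ring and is doubly bonded to S4, which bears O2. In the other molecule, C5 is the alkyne end that bears hydrogen, and C9 carries the acetyl group. As drawn, from left to right, this step is a 1,3-dipolar cycloaddition of a sulfine (a thiocarbonyl oxide) to an alkyne. C7-C5 forms and O2-C9 forms, so C7, C5, C9, O2 and S4 end up in a ring of five atoms. C7-S4 drops to a single bond, and C5-C9 drops to a double bond.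

The forecaster reasoned that the methyl and cyclopentyl groups on C7 would push electron density into the carbon-sulfur pi system. It expected the ketone on C9 to lower the acceptor orbital of the alkyne. The forecaster reasoned that the quaternary centre at C7 and the bending of the alkyne would cost energy. It expected a barrier below that of an unactivated alkyne but not trivially small. The forecaster judged the carbon-sulfur pi bond weak and easily given up, which should make the step clearly downhill. It reasoned that the sulfur-oxygen single bond of the product would be not especially strong, so the step should be solidly exothermic but not extreme.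

Now we need a convention for the numbers: barriers are counted from the separated molecules; unless something else is named they are given in electronic energy, in the gas phase, at ωB97M-V/def2-TZVP//B3LYP-D3(BJ)/def2-SVP. On that footing, the calculation gives an 18.4 kcal/mol barrier in electronic energy above the separated molecules at ωB97M-V/def2-TZVP//B3LYP-D3(BJ)/def2-SVP in the gas phase. The blind forecast of 17.0 kcal/mol for the barrier in electronic energy above the separated molecules at ωB97M-V/def2-TZVP//B3LYP-D3(BJ)/def2-SVP in the gas phase lies 1.4 kcal/mol under the calculated value and counts as a hit.

From here we walk through the kinds of energy. Zero-point energy comes in next, giving a 19.4 kcal/mol barrier in electronic energy with zero-point energy above the separated molecules at ωB97M-V/def2-TZVP//B3LYP-D3(BJ)/def2-SVP in the gas phase. Enthalpy then gives an 18.8 kcal/mol barrier in enthalpy above the separated molecules at ωB97M-V/def2-TZVP//B3LYP-D3(BJ)/def2-SVP in the gas phase. The free energy of activation is the difference in free energy between the saddle point and the separated molecules, the quantity that enters a rate expression. The harmonic treatment gives a 33.0 kcal/mol barrier in free energy (harmonic, 1 atm) above the separated molecules at ωB97M-V/def2-TZVP//B3LYP-D3(BJ)/def2-SVP in the gas phase. Treating the low modes after Grimme gives a 33.5 kcal/mol barrier in free energy (low modes after Grimme, 1 atm) above the separated molecules at ωB97M-V/def2-TZVP//B3LYP-D3(BJ)/def2-SVP in the gas phase. With the other standard state, the harmonic treatment shows a 31.1 kcal/mol barrier in free energy (harmonic, 1 M) above the separated molecules at ωB97M-V/def2-TZVP//B3LYP-D3(BJ)/def2-SVP in the gas phase, and the Grimme treatment shows a 31.6 kcal/mol barrier in free energy (low modes after Grimme, 1 M) above the separated molecules at ωB97M-V/def2-TZVP//B3LYP-D3(BJ)/def2-SVP in the gas phase.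

Now keep the geometries and change the method. With the saddle point and the minima on both sides kept as optimised at B3LYP-D3(BJ)/def2-SVP, the barrier in electronic energy above the separated molecules in the gas phase comes to 7.6 kcal/mol at B3LYP-D3(BJ)/def2-SVP, 15.9 kcal/mol at B3LYP/6-31G(d), 15.4 kcal/mol at B3LYP-D3(BJ)/def2-TZVP, 18.9 kcal/mol at M06-2X/def2-TZVP and 18.4 kcal/mol at ωB97M-V/def2-TZVP. Taking the methods one at a time, set against B3LYP-D3(BJ)/def2-SVP, B3LYP/6-31G(d)//B3LYP-D3(BJ)/def2-SVP raises the barrier, counted from the separated molecules, by 8.3 kcal/mol, both in electronic energy in the gas phase. In the same comparison, set against B3LYP-D3(BJ)/def2-SVP, B3LYP-D3(BJ)/def2-TZVP//B3LYP-D3(BJ)/def2-SVP raises the barrier, counted from the separated molecules, by 7.8 kcal/mol, both in electronic energy in the gas phase. For the third method, set against B3LYP-D3(BJ)/def2-SVP, M06-2X/def2-TZVP//B3LYP-D3(BJ)/def2-SVP raises the barrier, counted from the separated molecules, by 11.3 kcal/mol, both in electronic energy in the gas phase.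

Where does the step lead? The step ends with a reaction energy of -55.4 kcal/mol in electronic energy between the separate, relaxed molecules of the two sides at ωB97M-V/def2-TZVP//B3LYP-D3(BJ)/def2-SVP in the gas phase. The path has a reaction energy of -50.1 kcal/mol in electronic energy between the minima at the two ends of the path at ωB97M-V/def2-TZVP//B3LYP-D3(BJ)/def2-SVP in the gas phase. It also has a reaction energy of -59.4 kcal/mol in electronic energy between the minima at the two ends of the path at B3LYP-D3(BJ)/def2-SVP in the gas phase. The blind forecast of -33.0 kcal/mol for the reaction energy in electronic energy between the separate, relaxed molecules of the two sides at ωB97M-V/def2-TZVP//B3LYP-D3(BJ)/def2-SVP in the gas phase lies 22.4 kcal/mol over the calculated value.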